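Look at what is drawn before you think about any energy. Here is the 4-cyanophenyl member: `N#CC[N:2]=[N+:1]=[N-:4].C[C:6]#[C:3]c1ccc(C#N)cc1>>C[c:6]1[n:2](CC#N)[n:1][n:4][c:3]1-c1ccc(C#N)cc1`. The azide carries a cyanomethyl group on N2, and the triple bond has a methyl group on C6 and the 4-cyanophenyl ring on C3. Replace that ring by a benzyl group and you have the second member: `N#CC[N:2]=[N+:1]=[N-:4].C[C:6]#[C:3]Cc1ccccc1>>C[c:6]1[n:2](CC#N)[n:1][n:4][c:3]1Cc1ccccc1`. What has changed? Only the group on C3, and you can see that C3 is a reacting atom: the new bonds are N2-C6 and N4-C3. In the benzyl member a methylene carbon stands between the ring and C3, while in the 4-cyanophenyl member the ring is bonded to C3 directly.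

What would you guess from that alone? The forecaster reasoned that the 4-cyanophenyl ring would draw electron density out of the triple bond. It expected the alkyne's unoccupied orbital to come closer to the occupied orbital of the azide. The benzyl group should act like a plain alkyl group, cut off by its methylene carbon. The forecaster concluded that the 4-cyanophenyl member would have the lower barrier by a clear margin.

Unless something else is named, an energy here is an electronic energy at ωB97M-V/def2-TZVP on geometries from B3LYP-D3(BJ)/def2-SVP in the gas phase and a barrier is counted from the complex of the two partners. The blind forecast that the 4-cyanophenyl member would have the lower barrier does not hold: the barrier in electronic energy above the complex of the two partners at ωB97M-V/def2-TZVP//B3LYP-D3(BJ)/def2-SVP in the gas phase for the benzyl member, 23.2 kcal/mol, is lower than that for the 4-cyanophenyl member, 25.6 kcal/mol. As for the size of the effect, the blind forecast of 3.0 kcal/mol for the gap by which the 4-cyanophenyl member would lie below the other, both barriers taken in electronic energy above the complex of the two partners at ωB97M-V/def2-TZVP//B3LYP-D3(BJ)/def2-SVP in the gas phase, came out 5.4 kcal/mol too large. In the calculation, the barrier in electronic energy above the complex of the two partners at ωB97M-V/def2-TZVP//B3LYP-D3(BJ)/def2-SVP in the gas phase of the 4-cyanophenyl member lies 2.4 kcal/mol above that of the benzyl member.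

Now go to the transition states and take the bonds one at a time. The changed group is on C3. The bond to ask about next is N4-C3. What length does the calculation find for it? N4-C3 at the transition state of the benzyl member, 2.15 Å, is shorter than that bond at the transition state of the 4-cyanophenyl member, 2.21 Å. Then move to the methyl-bearing end of the triple bond, where N2-C6 forms. There, N2-C6 at the transition state of the benzyl member, 2.29 Å, is longer than that bond at the transition state of the 4-cyanophenyl member, 2.21 Å. Within each member, set the two bonds beside each other. N4-C3 at the transition state of the benzyl member, 2.15 Å, is shorter than N2-C6, 2.29 Å. N2-C6 at the transition state of the 4-cyanophenyl member, 2.21 Å, and N4-C3, 2.21 Å, are about the same.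

Lengths are one measure, and you need a definition for the next: by bond order is meant the Wiberg bond order in the IAO basis, at B3LYP-D3(BJ)/def2-SVP. How far have the forming bonds come? The mean share of their change in bond order that the two forming bonds have made at the transition state of the benzyl member, 20%, and that at the transition state of the 4-cyanophenyl member, 21%, are about the same. The transition state is early in both members. Which bond of each pair is further on? N4-C3 and N2-C6 are about equally far along at the transition state of the benzyl member, and N4-C3 and N2-C6 are about equally far along at the transition state of the 4-cyanophenyl member. How evenly do the two bonds change? The synchronicity at the transition state of the benzyl member, 0.90, is smaller than that at the transition state of the 4-cyanophenyl member, 0.99. And where does the step end? The reaction energy in electronic energy between the minima at the two ends of the path at ωB97M-V/def2-TZVP//B3LYP-D3(BJ)/def2-SVP in the gas phase for the benzyl member, -71.2 kcal/mol, is lower than that for the 4-cyanophenyl member, -67.5 kcal/mol.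

Does any of this hang on the level? Try the level that made the geometries. The 4-cyanophenyl member has a barrier for the 4-cyanophenyl member of 22.2 kcal/mol in electronic energy above the complex of the two partners at B3LYP-D3(BJ)/def2-SVP in the gas phase. The benzyl member has a barrier for the benzyl member of 19.1 kcal/mol in electronic energy above the complex of the two partners at B3LYP-D3(BJ)/def2-SVP in the gas phase.

Does the barrier go along with the N2-C6 distance at the transition state? In this pair the lower barrier in electronic energy above the complex of the two partners at ωB97M-V/def2-TZVP//B3LYP-D3(BJ)/def2-SVP in the gas phase goes with the longer N2-C6 distance at the transition state.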